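How high is the barrier when this ring starts to move? Here is the molecule: `n1c2c(c(n(Cc3ccccc3)c1[C@H]([N:5]([CH:3]1[CH2:8][CH2:6][NH:2][CH2:4][CH2:1]1)C(=O)c1ccc(C)cc1)CC)=O)scc2`

The ring to watch is the saturated one, read round as C8-C6-N2-C4-C1-C3. N2 carries H2, and C3, across the ring from it, carries N5, an amide nitrogen that also holds a methylbenzoyl group and a branched carbon bearing an ethyl group and the fused heterocycle. What happens here is a piperidine ring passing out of its chair. H2 on N2 is axial and N5 on C3 is equatorial in the starting chair. Energies and coordinates stem from OrbMol v2, which is a neural network potential.

The forecaster treated this as a cyclohexane-like ring, whose barrier came from forcing several ring torsions through near-eclipsing at a half-chair-like point and whose product kept some residual torsional strain. Swapping a ring carbon for N2 looked like a softening, as N2 carried only H2 and a lone pair, which left fewer eclipsing partners and a pyramid that flexed easily, and both numbers were shaded a little below the carbocyclic values. H2 starting axial probably put the start slightly above the best invertomer, which took a little more off the cost. N5 was seen as the main perturbation: equatorial at the start and likely pseudo-equatorial in the twist-boat, it was not thought to add much strain, yet the carbonyl and the branched carbon around it seemed to restrict how C3 could pucker, which might lift the barrier slightly. Neighbouring groups were pictured rotating only a little. In the twist-boat, N2 and C3 could come closer across the ring, and weak contact of the hydrogen or lone pair on N2 with the amide carbonyl or the aromatic rings offered slight stabilisation.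

Now the run. The two minima are a chair and a twist-boat. The step stops short of the inverted chair, which was not computed. At the top the total pucker of the ring comes to 0.61 Å; it is 0.55 Å in the chair and 0.81 Å in the twist-boat. The potential was built to copy ωB97M-V/def2-TZVPD. The angle sum at N2 moves from about 330° through 348° at the top to about 335°. Values are gas-phase electronic energy, measured from the starting minimum. The computation gives a barrier of 11.6 kcal/mol. The path was traced from one initial conformer. The guess for the barrier, 9.8 kcal/mol, turned out 1.8 kcal/mol too low. The end lies 4.6 kcal/mol above the start. The ring then faces a barrier of 7.0 kcal/mol for the way back. The forecast of 5.0 kcal/mol for the end minus the start ended up 0.4 kcal/mol too high.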